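Read from the drawn reaction `COC(=O)[C:6](C(C)=O)=[N+:4]=[N-:8].N#C[C:5](C#N)=[CH2:1]>>COC(=O)[C@:6]1(C(C)=O)[N:4]=[N:8][C:5](C#N)(C#N)[CH2:1]1`, two new bonds have to be made, C6-C1 and N8-C5. C6-N4 drops to a single bond, and C1-C5 drops to a single bond. C6 carries the ester group and the acetyl group, C5 carries two cyano groups, and C1 is a methylene end. The product contains a five-membered ring running through C6, N4, N8, C5 and C1, with N4 and N8 doubly bonded to each other. The step drawn here, read from left to right, is a 1,3-dipolar cycloaddition of a diazo compound to an alkene.

The saddle point of this step was located at B3LYP-D3(BJ)/def2-SVP in the gas phase, and the reacting atoms form a ring of five atoms there. The minima on both sides were optimised at that level too. Every other level discussed below is a single point on those structures. Two questions stay open. How high is the barrier at each level, and what is the reaction energy there? How far does each single-point barrier lie from the value at the level of the geometry?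

Throughout, unless the sentence names something else, read every energy as electronic energy at B3LYP-D3(BJ)/def2-SVP in the gas phase and every barrier as measured from the separated molecules. For the level of the geometry, the calculation gives a 12.5 kcal/mol barrier above the separated molecules, in electronic energy at B3LYP-D3(BJ)/def2-SVP in the gas phase. The step as a whole comes to a -10.1 kcal/mol reaction energy between the separate, relaxed molecules of the two sides, in electronic energy at B3LYP-D3(BJ)/def2-SVP in the gas phase.

The basis set changes next, under an unchanged functional. That single point yields a 12.0 kcal/mol barrier above the separated molecules, in electronic energy at B3LYP-D3(BJ)/6-31G(d)//B3LYP-D3(BJ)/def2-SVP in the gas phase. For the reaction it returns a -12.4 kcal/mol reaction energy between the separate, relaxed molecules of the two sides, in electronic energy at B3LYP-D3(BJ)/6-31G(d)//B3LYP-D3(BJ)/def2-SVP in the gas phase. From B3LYP-D3(BJ)/def2-SVP to B3LYP-D3(BJ)/6-31G(d)//B3LYP-D3(BJ)/def2-SVP the barrier, counted from the separated molecules, moves by 0.5 kcal/mol: the two values count as about the same; both barriers are in electronic energy in the gas phase.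

A second functional enters next. The saddle point now comes out with a 14.8 kcal/mol barrier above the separated molecules, in electronic energy at M06-2X/6-31G(d)//B3LYP-D3(BJ)/def2-SVP in the gas phase. The two sides of the step are separated by a -17.7 kcal/mol reaction energy between the separate, relaxed molecules of the two sides, in electronic energy at M06-2X/6-31G(d)//B3LYP-D3(BJ)/def2-SVP in the gas phase. From B3LYP-D3(BJ)/def2-SVP to M06-2X/6-31G(d)//B3LYP-D3(BJ)/def2-SVP the barrier, counted from the separated molecules, rises by 2.3 kcal/mol; both barriers are in electronic energy in the gas phase.

That second functional stays for the next single point, and the basis set changes. The saddle point has a 16.1 kcal/mol barrier above the separated molecules, in electronic energy at M06-2X/6-311+G(d,p)//B3LYP-D3(BJ)/def2-SVP in the gas phase. The reaction has a -13.8 kcal/mol reaction energy between the separate, relaxed molecules of the two sides, in electronic energy at M06-2X/6-311+G(d,p)//B3LYP-D3(BJ)/def2-SVP in the gas phase. From B3LYP-D3(BJ)/def2-SVP to M06-2X/6-311+G(d,p)//B3LYP-D3(BJ)/def2-SVP the barrier, counted from the separated molecules, rises by 3.6 kcal/mol; both barriers are in electronic energy in the gas phase.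

With that basis set, a third functional comes in. Its single point returns a 16.6 kcal/mol barrier above the separated molecules, in electronic energy at ωB97X-D/6-311+G(d,p)//B3LYP-D3(BJ)/def2-SVP in the gas phase. For the reaction the calculation arrives at a -13.9 kcal/mol reaction energy between the separate, relaxed molecules of the two sides, in electronic energy at ωB97X-D/6-311+G(d,p)//B3LYP-D3(BJ)/def2-SVP in the gas phase. From B3LYP-D3(BJ)/def2-SVP to ωB97X-D/6-311+G(d,p)//B3LYP-D3(BJ)/def2-SVP the barrier, counted from the separated molecules, rises by 4.1 kcal/mol; both barriers are in electronic energy in the gas phase.

The final single point keeps this third functional and exchanges the basis set. Here the saddle point carries a 19.1 kcal/mol barrier above the separated molecules, in electronic energy at ωB97X-D/def2-TZVP//B3LYP-D3(BJ)/def2-SVP in the gas phase. The reaction stands at a -10.8 kcal/mol reaction energy between the separate, relaxed molecules of the two sides, in electronic energy at ωB97X-D/def2-TZVP//B3LYP-D3(BJ)/def2-SVP in the gas phase. From B3LYP-D3(BJ)/def2-SVP to ωB97X-D/def2-TZVP//B3LYP-D3(BJ)/def2-SVP the barrier, counted from the separated molecules, rises by 6.6 kcal/mol; both barriers are in electronic energy in the gas phase.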